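Begin with the bonds that `c1cncc(C[C:1]#[CH:9])c1` and `C[S:8][OH:7]` have to change: O7-H7 breaks, a new bond to S8 forms at one alkyne carbon, and a new bond to H7 forms at the other. That makes two bonds to form and one to break, whichever way the reaction goes. Now look at the two alkyne carbons. C1 carries the methylene group that leads to the pyridine ring, and C9 is the terminal carbon, with a hydrogen of its own. The ring and the methylene group stay untouched in the drawing.

Where is the fork, then? It lies in which carbon takes which atom. On one path S8 goes to the terminal carbon: `c1cncc(C[C:1]#[CH:9])c1.C[S:8][OH:7]>>C[S@@:8](/[CH:9]=[CH:1]/Cc1cccnc1)=[O:7]`. Here C9-S8 forms and C1-H7 forms, and the product is `C[S@](=O)/C=C/Cc1cccnc1`. On the other path the roles of the carbons are swapped: `c1cncc(C[C:1]#[CH:9])c1.C[S:8][OH:7]>>C[S@:8]([C:1](Cc1cccnc1)=[CH2:9])=[O:7]`. Now C1-S8 forms and C9-H7 forms, and the product is `[CH2:9]=[C:1](Cc1cccnc1)[S@@:8](C)=[O:7]`, with S8 and the methylene group both on C1 and a methylene end at C9. On either path C1-C9, drawn triple in the alkyne, is drawn double in the product, and O7, drawn singly bonded to S8 at the start, is drawn doubly bonded to it at the end.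

What is open? You have three questions to carry along. How far have the new bonds come at each transition state? How high is each barrier? And do the two products differ in energy?

You need a yardstick for the progress of a bond, and here bond orders are Wiberg bond orders in the IAO basis, at B3LYP-D3(BJ)/def2-SVP. Take the path that sends S8 to the terminal carbon. What do its two new bonds show at the saddle point? C9-S8 has made 47% of its change in bond order at the transition state of the sulfur at less substituted carbon path, and C1-H7 has made 34% of its change in bond order. Now turn to the path that sends S8 to C1 and ask the same question. C1-S8 has made 46% of its change in bond order at the transition state of the sulfur at more substituted carbon path, and C9-H7 has made 38% of its change in bond order.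

On to the energies, and one convention covers what comes now: unless something else is named, barriers are counted from the separated molecules and given in electronic energy, in the gas phase, at ωB97M-V/def2-TZVP//B3LYP-D3(BJ)/def2-SVP. Both paths start from the same two molecules, and you can set their barriers side by side. What does the calculation give for the pair? From the sulfur at more substituted carbon path to the sulfur at less substituted carbon path the barrier in electronic energy above the separated molecules at ωB97M-V/def2-TZVP//B3LYP-D3(BJ)/def2-SVP in the gas phase goes up by 4.5 kcal/mol, from 10.7 kcal/mol to 15.2 kcal/mol. And the verdict on the fork? The sulfur at more substituted carbon path is favoured over the sulfur at less substituted carbon path, of the paths computed.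

What sets the two transition states apart? Begin with the overall progress of the bonds. The two paths are about the same in the mean share of their change in bond order that the three forming and breaking bonds have made, the share of its change in bond order that O7-H7 has made and the synchronicity, all at the transition state. Next look at H7, the atom in transit, which leaves O7 and lands on a carbon on each path. For the path that forms C9-S8, O7-H7 and C1-H7 are about equally far along at the transition state of the sulfur at less substituted carbon path. For the path that forms C1-S8, at the transition state of the sulfur at more substituted carbon path, O7-H7 and C9-H7 are about equally far along.

Now return to the two products you met at the start. How do they compare in energy? In the calculation, the reaction energy in electronic energy between the separate, relaxed molecules of the two sides at ωB97M-V/def2-TZVP//B3LYP-D3(BJ)/def2-SVP in the gas phase on the sulfur at more substituted carbon path, -32.2 kcal/mol, and that on the sulfur at less substituted carbon path, -31.9 kcal/mol, are about the same.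

How far does the gap in the barriers hang on the method? You can read that for yourself from one pair of barriers, taken with the method that optimised the structures: the barrier in electronic energy above the separated molecules at B3LYP-D3(BJ)/def2-SVP in the gas phase on the sulfur at less substituted carbon path, 9.5 kcal/mol, is higher than that on the sulfur at more substituted carbon path, 4.3 kcal/mol.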